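`CC/[N:4]=[CH:9]/[CH:5]=[C:6](/C)[O:8][SiH:1](C)C`

On the left, N4 carries an ethyl group and Si1 carries a hydrogen and two methyl groups, with Si1 attached to O8 and O8 attached to C6, which bears a methyl group. The drawn reaction is `CC/[N:4]=[CH:9]/[CH:5]=[C:6](/C)[O:8][SiH:1](C)C>>CC[N:4](/[CH:9]=[CH:5]\[C:6](C)=[O:8])[SiH:1](C)C`. As drawn, from left to right, this step is a 1,5-shift of a silyl group from oxygen to nitrogen. The molecule on the left is an open chain of five atoms, N4, C9, C5, C6 and O8, with the silyl group at the oxygen end. It holds two functions in one molecule: N4 is an imine nitrogen, double-bonded to C9, and O8 is the oxygen of a silyl enol ether, with the double bond between C5 and C6. The molecule on the right is an enaminone with the silyl group at the nitrogen end of that chain. There O8 is a ketone oxygen on C6, and N4 is an amine-type nitrogen bonded to Si1. N4-Si1 is the new bond on the right, and O8-Si1 is lost. The double bonds along the chain change places: N4-C9 drops to a single bond, C9-C5 rises to a double bond, C5-C6 drops to a single bond, and C6-O8 rises to a double bond. Neither side carries a formal charge. A reaction energy here is the product side's energy less the reactant side's, taken between the reactant and the product, each at its lowest located minimum; the class is one in which one molecule becomes another; the geometries, the harmonic frequencies and the energies all come from one level, B3LYP-D3(BJ)/def2-SVP in the gas phase. The correction of this step is +0.6 kcal/mol: its reaction energy is -2.1 kcal/mol in electronic energy and -1.5 kcal/mol with zero-point energy. Zero-point energy is what vibrations hold even at absolute zero; no molecule is gained or lost here, so the correction reflects stiffer or softer vibrations, not more or fewer of them. For the 14,077 computed steps of whatever class in which one molecule becomes another, the largest with 26 non-hydrogen atoms, the corrections centre on a median of 0.0 kcal/mol, with four in five between -0.9 kcal/mol and +1.8 kcal/mol; for any such step of a class not counted here the electronic reaction energy stands as the estimate; margin 1.8 kcal/mol. Set apart as this class, 66 counted steps show a median correction of +0.7 kcal/mol, with +0.3 kcal/mol to +1.0 kcal/mol for four in five; this step lies inside that range. For a further step of the class: add 0.7 kcal/mol to its electronic reaction energy to obtain the one with zero-point energy; margin 0.4 kcal/mol (how far that range reaches from its median); such a margin covers the correction alone and says nothing of how accurate either reaction energy is. On this step the coarser rule adds nothing: -2.1 kcal/mol against -1.5 kcal/mol computed, 0.6 kcal/mol apart, inside the coarser rule's margin of 1.8 kcal/mol. By the class's rule the estimate is -2.1 kcal/mol plus 0.7 kcal/mol, or -1.4 kcal/mol: a gap of 0.1 kcal/mol to the computed -1.5 kcal/mol, inside that rule's margin of 0.4 kcal/mol; of the two the class's rule lands nearer.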